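`[CH:7]#[N+:5][O-:6].C[C:2](c1ncco1)=[O:3]`

Five atoms make up the ring in which the bonds change: C7, N5 and O6 of one partner, O3 and C2 of the other. Drawn for the hydrogen member, the reaction is `[CH:7]#[N+:5][O-:6].C[C:2](c1ncco1)=[O:3]>>C[C@:2]1(c2ncco2)[O:6][N:5]=[CH:7][O:3]1`. Two bonds form, C7-O3 and O6-C2, O3-C2 drops to a single bond, and C7-N5 drops from a triple to a double bond. The second member keeps the ketone `C[C:2](=[O:3])c1ncco1` and takes `C=C[C:7]#[N+:5][O-:6]` as its other partner, with a vinyl group on C7 where the hydrogen member has its hydrogen. Nothing else differs. The group stands directly on a reacting atom, one end of the new bond C7-O3.

What has to be known? Does the group on C7 touch the barrier, and by how much? Does it touch the bond on C7 alone, or also O6-C2, at the other side of the ring? How evenly do the two bonds form? Where does each step end?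

The numbers need a frame. The level is ωB97M-V/def2-TZVP//B3LYP-D3(BJ)/def2-SVP in the gas phase and the energies are given in electronic energy, unless something else is named; a barrier is counted from the separated molecules. In the calculation, going from the hydrogen member to the vinyl member lowers the barrier in electronic energy above the separated molecules at ωB97M-V/def2-TZVP//B3LYP-D3(BJ)/def2-SVP in the gas phase by 4.6 kcal/mol, from 15.8 kcal/mol to 11.2 kcal/mol. Does that comparison depend on the method? The barrier in electronic energy above the separated molecules at B3LYP-D3(BJ)/def2-SVP in the gas phase for the vinyl member, 8.1 kcal/mol, is lower than that for the hydrogen member, 12.6 kcal/mol.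

A barrier says nothing yet about the structure at its top, so each saddle point has to be inspected bond by bond. How long is C7-O3, the bond on the changed atom? The optimised structures have C7-O3 at 1.89 Å at the transition state of the hydrogen member and C7-O3 at 1.92 Å at the transition state of the vinyl member. And O6-C2, across the ring? O6-C2 at the transition state of the hydrogen member, 2.27 Å, is longer than that bond at the transition state of the vinyl member, 2.20 Å. Inside each member, the two distances stand as follows: O6-C2 at the transition state of the hydrogen member, 2.27 Å, is longer than C7-O3, 1.89 Å, and O6-C2 at the transition state of the vinyl member, 2.20 Å, is longer than C7-O3, 1.92 Å.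

Distances are one measure, and a careful reader asks for a second: how much of each bond is there at that point? By bond order is meant the Wiberg bond order in the IAO basis, at B3LYP-D3(BJ)/def2-SVP. On that measure, the mean share of their change in bond order that the two forming bonds have made at the transition state of the hydrogen member, 30%, and that at the transition state of the vinyl member, 30%, are about the same. The transition state is early in both members. Do the two bonds share the change evenly? The synchronicity at the transition state of the hydrogen member, 0.84, is smaller than that at the transition state of the vinyl member, 0.91.

That leaves the closed ring, with both new bonds in place. For this end of the path, in the calculation, the reaction energy in electronic energy between the separate, relaxed molecules of the two sides at ωB97M-V/def2-TZVP//B3LYP-D3(BJ)/def2-SVP in the gas phase for the hydrogen member, -35.8 kcal/mol, is higher than that for the vinyl member, -38.4 kcal/mol.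

Does the O6-C2 distance at the transition state go along with the barrier in this pair?

In this pair the lower barrier in electronic energy above the separated molecules at ωB97M-V/def2-TZVP//B3LYP-D3(BJ)/def2-SVP in the gas phase goes with the shorter O6-C2 distance at the transition state.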